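Let us look at what sits on the reacting atoms in `C/[N:6]=[N+:3](\C)[N-:8]c1cccc(Cl)c1.C[C:9]#[CH:7]>>C[N:6]1[N:3](C)[N:8](c2cccc(Cl)c2)[CH:7]=[C:9]1C`. N6 carries a methyl group. N3, the central nitrogen, carries a methyl group and the formal plus charge. N8 carries the formal minus charge and a chlorophenyl ring. In the alkyne, C9 carries a methyl group and C7 carries a hydrogen. We have to form two bonds, N6-C9 and N8-C7, and N6-N3 drops to a single bond. The drawn product holds a ring of five atoms.

The step drawn here, read from left to right, is a 1,3-dipolar cycloaddition of an azimine to an alkyne.

What would we look for at the board? The forecaster reasoned that the negative charge on N8 should spread only in part into the ring. It expected a high-lying occupied orbital on the dipole. The forecaster reasoned that propyne has a high-lying empty orbital, and it expected orbital matching to be only moderate. The forecaster expected the barrier to sit below that of a neutral azide, because the azimine should be the more reactive dipole. The forecaster reasoned that two new carbon-nitrogen bonds replace an alkyne pi bond and a weak nitrogen-nitrogen pi bond. It reasoned that the charge separation of the dipole should be discharged as well. The forecaster concluded that the step should release energy.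

Before we write any energy down, we fix one convention: energies are given in electronic energy at ωB97M-V/def2-TZVP//B3LYP-D3(BJ)/def2-SVP in the gas phase, unless something else is named, and a barrier is counted from the separated molecules. Our starting number for the saddle point is a barrier in electronic energy above the separated molecules at ωB97M-V/def2-TZVP//B3LYP-D3(BJ)/def2-SVP in the gas phase that comes to 17.8 kcal/mol. The blind forecast of 15.0 kcal/mol for the barrier in electronic energy above the separated molecules at ωB97M-V/def2-TZVP//B3LYP-D3(BJ)/def2-SVP in the gas phase came out 2.8 kcal/mol too low.

Now we walk through the kinds of energy, one at a time. With zero-point energy included we have a barrier in electronic energy with zero-point energy above the separated molecules at ωB97M-V/def2-TZVP//B3LYP-D3(BJ)/def2-SVP in the gas phase that comes to 18.8 kcal/mol. For enthalpy we write a barrier in enthalpy above the separated molecules at ωB97M-V/def2-TZVP//B3LYP-D3(BJ)/def2-SVP in the gas phase that comes to 18.1 kcal/mol. For free energy we write a barrier in free energy (harmonic, 1 atm) above the separated molecules at ωB97M-V/def2-TZVP//B3LYP-D3(BJ)/def2-SVP in the gas phase that comes to 30.6 kcal/mol.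

The treatment of low modes after Grimme places each vibration's entropy between that of a harmonic oscillator and that of a free rotor, the softer the vibration the closer to the rotor, while zero-point energy and enthalpy stay harmonic. With that treatment we reach a barrier in free energy (low modes after Grimme, 1 atm) above the separated molecules at ωB97M-V/def2-TZVP//B3LYP-D3(BJ)/def2-SVP in the gas phase that comes to 31.0 kcal/mol.

Then comes the standard state. The harmonic treatment now gives a barrier in free energy (harmonic, 1 M) above the separated molecules at ωB97M-V/def2-TZVP//B3LYP-D3(BJ)/def2-SVP in the gas phase that comes to 28.7 kcal/mol. The treatment after Grimme gives a barrier in free energy (low modes after Grimme, 1 M) above the separated molecules at ωB97M-V/def2-TZVP//B3LYP-D3(BJ)/def2-SVP in the gas phase that comes to 29.1 kcal/mol.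

So far we have counted from the separated molecules. The other starting point is the complex that the two partners form. From there the calculation has a barrier in electronic energy above the complex of the two partners at ωB97M-V/def2-TZVP//B3LYP-D3(BJ)/def2-SVP in the gas phase that comes to 23.0 kcal/mol. From the same complex we also have a barrier in free energy (low modes after Grimme, 1 M) above the complex of the two partners at ωB97M-V/def2-TZVP//B3LYP-D3(BJ)/def2-SVP in the gas phase that comes to 24.9 kcal/mol. Counted from the complex of the two partners the barrier in electronic energy at B3LYP-D3(BJ)/def2-SVP in the gas phase is 7.0 kcal/mol higher than counted from the separated molecules. One caution: in a basis of this size each partner borrows the other's basis functions once the two are close, which lowers the complex and the transition state by a few kcal/mol against the separated molecules (basis-set superposition).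

Last, we ask where the step leads. The path ends at a -45.0 kcal/mol reaction energy in electronic energy between the minima at the two ends of the path at ωB97M-V/def2-TZVP//B3LYP-D3(BJ)/def2-SVP in the gas phase. We also note a -42.0 kcal/mol reaction energy in electronic energy between the minima at the two ends of the path at B3LYP-D3(BJ)/def2-SVP in the gas phase. The two sides stand apart by a -56.9 kcal/mol reaction energy in electronic energy between the separate, relaxed molecules of the two sides at ωB97M-V/def2-TZVP//B3LYP-D3(BJ)/def2-SVP in the gas phase. The blind forecast of -42.0 kcal/mol for the reaction energy in electronic energy between the separate, relaxed molecules of the two sides at ωB97M-V/def2-TZVP//B3LYP-D3(BJ)/def2-SVP in the gas phase came out 14.9 kcal/mol too high.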